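Let us put the two reactants on the board, `C/[CH:7]=[CH:6]/N` and `[H]/N=[CH:5]/[NH2:3]`, with the product `[H]/N=[CH:5]/[CH:7](C)[CH:6](N)[NH2:3]` beside them. The forecaster thought at once of a four-membered ring at the transition state. It reasoned that C5, N3, C6 and C7 would have to sit in that one small ring, and that such an arrangement should be costly for a thermal step.

What can we read off the drawings ourselves? C7 bears a methyl group and C6 bears an amino group. C5 holds N3 and is doubly bonded to the imine nitrogen. Between the reactant picture and the product picture, C7-C5 forms, C6-N3 forms, and N3-C5 breaks. The double bond C6-C7 drops to a single bond. The product side is one molecule.

The forecaster argued that the substituents should soften the cost. It pictured the amino group on C6 pushing electron density toward C7, so that C7 would act as the nucleophilic carbon toward C5. The forecaster held that C6 would look iminium-like, and that N3 would leave C5 as an amide-like nitrogen to be caught by C6. It thought the methyl group on C7 would help as a mild donor. The forecaster concluded that these features should bring the barrier below that of an unassisted four-centre shift, but that it would stay above the range of an easy polar addition.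

On geometry, the forecaster reasoned that making and breaking should be strongly coupled in so small a ring. It expected both new bonds to be stretched well beyond their final lengths. The forecaster thought that C6-N3 would have to wait for N3 to be released from C5. It expected the net change to be exothermic, so that the transition state should be central.

Now we turn to the saddle point itself. The calculation gives lengths of 1.67 Å for C7-C5 and 1.93 Å for C6-N3 and 1.55 Å for N3-C5 at the transition state. Before we talk about bond orders we fix our terms: by bond order is meant the Wiberg bond order in the IAO basis, by charge the IAO charge, at B3LYP-D3(BJ)/def2-SVP on the data set's geometries. At the four-membered ring the calculation finds C7-C5 with a bond order of 0.76 at the transition state and C6-N3 with a bond order of 0.49. The bond that breaks appears as N3-C5 with a bond order of 0.83, and the former double bond as C6-C7 with a bond order of 1.05. On how far each has come: C7-C5 has made 77% of its change in bond order, and C6-N3 has made 48% of its change in bond order. For the third bond, N3-C5 has made 31% of its change in bond order. So the guess that C6-N3 would have to wait for N3 to be released from C5 does not hold. Averaged over the ring, the three forming and breaking bonds have made 52% of their change in bond order on average. The charges the calculation gives are -0.18 e on C7 and 0.13 e on C5.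

How high does all this sit? One convention before any energy goes on the board: barriers are counted from the separate reactants, each as the data set optimised it on its own; unless something else is named they are given in electronic energy, in the gas phase, at B3LYP-D3/TZVP. The energies are the RGD1 data set's own, at B3LYP-D3/TZVP; the set assigned the saddle point to this reaction with a trained classifier and reports no path followed from it at a DFT level; bond orders and charges are ours, at B3LYP-D3(BJ)/def2-SVP on the data set's geometries. For the forward direction the calculation gives a barrier of 50.7 kcal/mol in electronic energy at B3LYP-D3/TZVP in the gas phase (above the separate reactants, each as the data set optimised it on its own). For the balance of the two sides it gives a reaction energy of -9.8 kcal/mol in electronic energy at B3LYP-D3/TZVP in the gas phase (between the molecules of the two sides, each as the data set optimised it on its own). For the way back it gives a reverse barrier of 60.5 kcal/mol in electronic energy at B3LYP-D3/TZVP in the gas phase (above the product as the data set optimised it on its own).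

We go through the guesses one at a time. On the height: the blind forecast of 33.0 kcal/mol for the barrier in electronic energy at B3LYP-D3/TZVP in the gas phase (above the separate reactants, each as the data set optimised it on its own) came out 17.7 kcal/mol too low. On the carbon-carbon distance: the blind forecast of 2.12 Å for C7-C5 at the transition state came out 0.45 Å too long. On the carbon-nitrogen distance: the forecast of 2.05 Å for C6-N3 came out 0.12 Å too long, which counts as a hit. On where the saddle point lies: the blind forecast that the transition state would be central holds: the saddle point is central.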